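`C[N+:6](C)(C)[N-:5][C:8](=[O:4])[c:3]1cccc(F)c1`

On the left-hand side, N6 carries three methyl groups and a formal positive charge, its neighbour N5 carries a formal negative charge, and N5 is bonded to the carbonyl carbon C8, whose other partners are O4 and the ring carbon C3. The step as drawn is `C[N+:6](C)(C)[N-:5][C:8](=[O:4])[c:3]1cccc(F)c1>>C[N:6](C)C.Fc1ccc[c:3]([N:5]=[C:8]=[O:4])c1`. As drawn, from left to right, this step is a Curtius-type rearrangement of an N-acyl aminimide, the carbon group passing from the acyl carbon to nitrogen as the tertiary amine leaves. The starting molecule, `C[N+:6](C)(C)[N-:5][C:8](=[O:4])[c:3]1cccc(F)c1`, is neutral overall, with its two formal charges on adjacent nitrogens. Neither N5 nor C8 carries a hydrogen. C3 belongs to a benzene ring with a fluorine in the meta position. Two separate molecules stand on the product side. One is trimethylamine, `C[N:6](C)C`, with N6 as its uncharged nitrogen. The other is meta-fluorophenyl isocyanate, `[O:4]=[C:8]=[N:5][c:3]1cccc(F)c1`, in which N5 is bonded to the ring carbon C3 and C8 stands between N5 and O4, with no formal charge on any of these atoms. The new bond on the product side is C3-N5. Gone are C3-C8, the link between the ring and the carbonyl carbon, and N5-N6, the link between the two nitrogens. C8-N5, a single bond on the left, rises to a double bond. Electronic energies in the gas phase are used throughout; one set of geometries, optimised at B3LYP-D3(BJ)/def2-SVP, serves both levels; reaction energies are differences between the separate, relaxed molecules of the two sides. This step's reaction energy reads -17.7 kcal/mol at B3LYP-D3(BJ)/def2-SVP and -14.6 kcal/mol at ωB97M-V/def2-TZVP: a shift of +3.1 kcal/mol. For this class (33 counted steps), shifts run from +2.3 kcal/mol to +3.3 kcal/mol in eight cases of ten, with a median of +3.1 kcal/mol; this step is among those counted and lies inside that span. For a further step of this class, its reaction energy at B3LYP-D3(BJ)/def2-SVP plus 3.1 kcal/mol stands for the one at ωB97M-V/def2-TZVP, with a margin of 0.8 kcal/mol, as far as that span reaches from the median; the margin tells how well the one level can stand in for the other in this class, not how accurate either is. Worked on this step, -17.7 kcal/mol plus 3.1 kcal/mol makes -14.6 kcal/mol: the value at ωB97M-V/def2-TZVP, to the tenth; if the 3.1 kcal/mol is left out, the gap comes to 3.1 kcal/mol.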